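`[Cu:1]<-1(<-[P:4](C(C)C)(C(C)C)C(C)C)([B:5]2OC(C(O2)(C)C)(C)C)<-[CH:2](COc2ncnc3n([C@H]4COc5c(cccc5)CO4)cnc23)=[CH2:3]1`

Next to Cu1 sit a boryl group, with B5 held in its pinacol ring, and the alkene C2-C3, whose C2 carries the methylene leading to a purine ether. The step, as drawn: `[Cu:1]<-1(<-[P:4](C(C)C)(C(C)C)C(C)C)([B:5]2OC(C(O2)(C)C)(C)C)<-[CH:2](COc2ncnc3n([C@H]4COc5c(cccc5)CO4)cnc23)=[CH2:3]1>>[Cu:1](<-[P:4](C(C)C)(C(C)C)C(C)C)[C@H:2]([CH2:3][B:5]1OC(C(C)(C)O1)(C)C)COc1ncnc2c1ncn2[C@H]1COc2ccccc2CO1`. The ligands on Cu1 at the start include triisopropylphosphine. An arrow in the drawing shows a ligand atom that lends electrons to the metal, and arrows from neighbouring carbons stand for one side-on hold. The change drawn is an insertion of an alkene into a copper-boron bond that leaves copper on the inner carbon. As drawn, C3-B5 forms while Cu1-B5 and Cu1-C3 break. The drawing fixed the direction of addition, the calculation did not choose it, and the direction with Cu1 on C3 is not covered here. The origin of both geometries and energies is OrbMol v2, a neural network potential; OrbMol v2 aims to copy ωB97M-V/def2-TZVPD, and a small network trained at this level on similar steps corrected geometries and energies alike. The complex was treated as a singlet throughout. The earlier and later steps of the cycle were not computed. No other reactive group of the molecule was examined.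

The forecaster saw the drawing, the kind of step, the method and a note on the starting form, and no number. The forecaster took the phosphine on P4 as a spectator that stayed on throughout, and it reasoned that this strong donor made copper electron-rich, strengthening back-donation into the alkene and making the boryl group more nucleophilic. It also judged that the bulk of the phosphine favoured an open, low-coordinate product. It reasoned that the empty p orbital on B5, only partly filled by the ring oxygens, could accept electron density from the unhindered terminal carbon C3 while Cu1 slid onto C2. The forecaster judged the ether-bearing methylene beside C2 a mild inductive help to the developing copper-carbon bond at only modest steric cost, and it placed the purine-type group remote from the reacting core. It expected an early to moderately early saddle point, a cyclic, nearly planar arrangement of Cu1, C2, C3 and B5, with easy access to C3 giving a low barrier and Cu1-B5 stretching only slightly. Finally, it reasoned that strong carbon-boron and copper-carbon sigma bonds, gained at the expense of the alkene pi bond, replaced a weak side-on hold and a copper-boron bond, and it expected a relaxed, nearly linear alkyl copper phosphine to leave the step strongly downhill.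

Now the calculation. The measure is gas-phase electronic energy, from the starting form. It gives a barrier of 11.5 kcal/mol. The barrier rests on a single initial conformer. For the barrier the guess stood at 12.0 kcal/mol, 0.5 kcal/mol too high. The step ends 22.0 kcal/mol below its start. For the end minus the start the guess, -22.0 kcal/mol, equals what was computed.

Next, the geometry of the core. Cu1-B5 runs from 2.03 Å before the step to 2.06 Å in the transition structure. On Cu1-B5 in the transition state the forecaster said 2.15 Å, which is 0.09 Å too long. Before the step Cu1-C3 is 2.04 Å, at the transition state 1.97 Å, after the step 2.88 Å. Cu1-C2 runs from 2.10 Å before the step to 2.01 Å at the transition state and to 1.96 Å after the step. C2-C3 runs from 1.38 Å before the step to 1.47 Å at the saddle and to 1.54 Å after the step. Cu1-P4 reads 2.18 Å at the saddle point, against 2.26 Å before the step and 2.22 Å after the step. After the step C3-B5 stands at 1.56 Å. The saddle-point length of C3-B5 is left out, as the method fixes it less well.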